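Look first at what the forecaster could see and what it could not: it had the structures, the bonds that change, the level of theory, the medium and the question asked, and it had no number from the calculation. You start from the same place, with the step as drawn: `C[C:7](c1ccccc1)=[N+:4]=[N-:8].FC[C:3]#[CH:2]>>C[C@@:7]1(c2ccccc2)[N:4]=[N:8][C:3](CF)=[CH:2]1`. As drawn, from left to right, this step is a 1,3-dipolar cycloaddition of a diazo compound to an alkyne. Partner A is `C[C:7](=[N+:4]=[N-:8])c1ccccc1`, which bears N4, C7 and N8, and partner B is `[CH:2]#[C:3]CF`, which bears C2 and C3.

Read the labels with me. C7 carries a methyl group and a phenyl group and is bonded to N4, and N4 is bonded to the end nitrogen N8. In partner B, C2 is the terminal carbon of the triple bond and C3 carries the fluoromethyl group. Two bonds form, C7-C2 and N8-C3, so a ring of five atoms closes: C7, N4, N8, C3 and C2. In the product, C2 and C3 are joined by a double bond and so are N4 and N8, C7-N4 has dropped from a double to a single bond, and C7 is a ring carbon that still holds its methyl and phenyl groups.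

What would you reason from this? The forecaster reasoned that C7 would be the nucleophilic end of the dipole. It thought C2 would be the electrophilic end of the alkyne because the fluoromethyl group on C3 would draw electron density away. It judged that C7-C2 would be shorter than N8-C3 at the transition state.

And the barrier? The forecaster expected the cost to come from the loss of conjugation in the dipole and from bending the alkyne. It argued that the phenyl group on C7 would spread out the dipole and make it less reactive. It thought the fluoromethyl group would activate the alkyne only modestly.

And what would the transition state look like? The forecaster reasoned that a step forming two sigma bonds in a stable ring should not pass through a late transition state. It concluded that the transition state would be central.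

Now open the calculation and take the forming bonds one at a time. Take C7-C2. The optimised structures give a C7-C2 distance of 1.50 Å at the product end of the path and a C7-C2 distance of 2.20 Å at the transition state. The forecast of 2.22 Å for C7-C2 proved 0.02 Å too long, which counts as a hit. On to N8-C3: here you find an N8-C3 distance of 1.44 Å at the product end of the path and an N8-C3 distance of 2.33 Å at the transition state. The forecast of 2.40 Å for N8-C3 proved 0.07 Å too long, which counts as a hit.

Lengths are one measure and bond orders are another. The bond orders are of Wiberg's kind, in the IAO basis and the charges are IAO charges, at B3LYP-D3(BJ)/def2-SVP. The forming bonds stand at a C7-C2 bond order of 0.31 at the transition state and an N8-C3 bond order of 0.24. Among the bonds already present in the partners, you read a C7-N4 bond order of 1.24, a C2-C3 bond order of 2.54 and an N4-N8 bond order of 2.28. Along the path the bonds change in one stage. C7-C2 has made 31% of its change in bond order at the transition state, and N8-C3 has made 22% of its change in bond order. On average the two forming bonds stand at 26% of their change in bond order. Where does that put the saddle point on the path? The blind forecast that the transition state would be central does not hold: the saddle point is early.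

How do the orbitals of the two partners face each other? The gap from the HOMO of partner B to the LUMO of partner A at B3LYP-D3(BJ)/def2-SVP, 6.3 eV, is larger than the gap from the HOMO of partner A to the LUMO of partner B at B3LYP-D3(BJ)/def2-SVP, 5.5 eV. Which way has charge moved by this point? Partner A has given up 0.12 e of charge at the transition state, and partner B has taken up 0.12 e of charge at the transition state.

That leaves the energies. Energies are given in free energy (harmonic, 1 M) at ωB97M-V/def2-TZVP//B3LYP-D3(BJ)/def2-SVP in the gas phase and a barrier is counted from the complex of the two partners, unless something else is named. Across the step you have a -41.9 kcal/mol reaction energy between the minima at the two ends of the path, in free energy (harmonic, 1 M) at ωB97M-V/def2-TZVP//B3LYP-D3(BJ)/def2-SVP in the gas phase. What does it cost to distort the two partners? The electronic distortion energy of partner B at B3LYP-D3(BJ)/def2-SVP in the gas phase, 8.0 kcal/mol, is smaller than that of partner A, 17.1 kcal/mol. The 17.1 kcal/mol of electronic energy to distort partner A, the 8.0 kcal/mol of electronic energy to distort partner B and the electronic interaction energy of -16.2 kcal/mol between them add up to the barrier of 8.9 kcal/mol in electronic energy above the separated molecules at B3LYP-D3(BJ)/def2-SVP in the gas phase. And the height of the step itself? The calculation arrives at a barrier of 20.4 kcal/mol above the complex of the two partners, in free energy (harmonic, 1 M) at ωB97M-V/def2-TZVP//B3LYP-D3(BJ)/def2-SVP in the gas phase. The blind forecast of 23.0 kcal/mol for the barrier in free energy (harmonic, 1 M) above the complex of the two partners at ωB97M-V/def2-TZVP//B3LYP-D3(BJ)/def2-SVP in the gas phase proved 2.6 kcal/mol too high.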